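On seeing `C#Cc1c[cH:4][n:1][nH]1`, the forecaster reasoned that H4 would have to bridge two neighbouring ring atoms while the bond between them stayed intact. That much can be checked against the drawing. In `C#Cc1c[cH:4][n:1][nH]1>>[CH+]=C=C1C=[C-:4][NH:1]N1` the hydrogen H4 sits on the ring carbon C4, and C4 is bonded directly to the ring nitrogen N1. C4-H4 breaks and N1-H4 forms. The reacting atoms make a ring of three.

What did the forecaster make of the cost? The forecaster argued that an in-plane shift across a rigid ring bond should be costly, and that the ring's sextet would be disturbed on the way to a carbene-like tautomer. It reasoned, mistakenly, that the ethynyl group could take up some of the charge left at C4, which sits in an in-plane lone pair not conjugated with that group, but it held that this supposed help should not alter the expected price. What of the geometry? The forecaster pictured the bridging hydrogen roughly between the two heavy atoms, and it expected the hydrogen to be shifted toward the nitrogen side. The forecaster held that a product lying high above the reactant should pull the saddle point toward the product, so it expected a late transition state.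

The first thing a sceptic has to know is where H4 actually stands at the saddle point. The starting value is C4-H4 measuring 1.09 Å at the reactant end of the path, and the end value is N1-H4 measuring 1.01 Å at the product end of the path. Between them the calculation gives N1-H4 at 1.19 Å and C4-H4 at 1.38 Å at the transition state. Is this a true saddle point for the shift? The calculation finds a single imaginary frequency of 1547i cm-1, and C4-H4 makes up 55% of the stretching of the two forming and breaking bonds in the imaginary mode.

Lengths alone do not say how much bonding has been exchanged, and a definition is needed for that: by bond order is meant the Wiberg bond order in the IAO basis, by charge the IAO charge, at B3LYP-D3(BJ)/def2-SVP. With it the calculation gives a bond order of 0.50 for N1-H4 at the transition state and a bond order of 0.38 for C4-H4. As for the progress of the pair, the two forming and breaking bonds have made 58% of their change in bond order on average. On the course of the path, the path runs in one stage. Where does the charge go? On the carbon the calculation gives -0.06 e on C4 at the reactant end of the path and then -0.22 e on C4 at the transition state. On the hydrogen it gives 0.15 e on H4 at the reactant end of the path and then 0.29 e on H4 at the transition state.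

Only now does the question of height come up, and it needs a convention: the level is M06-2X/def2-TZVP//B3LYP-D3(BJ)/def2-SVP in the gas phase and the energies are given in electronic energy, unless something else is named; a barrier is counted from the minimum at the reactant end of the path. The calculation gives a barrier of 82.8 kcal/mol in electronic energy above the minimum at the reactant end of the path at M06-2X/def2-TZVP//B3LYP-D3(BJ)/def2-SVP in the gas phase. How much depends on the functional? For that check, on this one geometry the barrier in electronic energy above the minimum at the reactant end of the path in the gas phase comes to 83.7 kcal/mol at B3LYP-D3(BJ)/def2-SVP, 81.4 kcal/mol at ωB97M-V/def2-TZVP and 82.8 kcal/mol at M06-2X/def2-TZVP. The far end of the path is fixed by a reaction energy of 51.0 kcal/mol in electronic energy between the minima at the two ends of the path at M06-2X/def2-TZVP//B3LYP-D3(BJ)/def2-SVP in the gas phase.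

What became of each guess? On the forming bond, the blind forecast of 1.30 Å for N1-H4 at the transition state came out 0.11 Å too long, which counts as a hit. On the breaking bond, the forecast of 1.45 Å for C4-H4 came out 0.07 Å too long, which counts as a hit. On the place of the saddle point, the blind forecast that the transition state would be late does not hold: the saddle point is central. On the height, the blind forecast of 72.0 kcal/mol for the barrier in electronic energy above the minimum at the reactant end of the path at M06-2X/def2-TZVP//B3LYP-D3(BJ)/def2-SVP in the gas phase came out 10.8 kcal/mol too low.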